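The question is which bonds change in `F/[CH:5]=[CH:7]/[CH:1]=[CH2:8].C[C:6](C=O)=[CH2:3]>>C[C@:6]1(C=O)[CH2:8][CH:1]=[CH:7][C@H:5](F)[CH2:3]1`, how far they have come at the transition state, and how high the barrier stands.

The forecaster thought at once of electrons running from the fluorinated four-carbon chain into the aldehyde-bearing molecule. The aldehyde group should lower that molecule's empty orbital and should leave C3 as the most electrophilic site. The forecaster reasoned that C6 would be the awkward end, with a methyl group on it and the smaller orbital coefficient. It expected C8-C6 to lag for that reason. C5-C3 should be the more advanced bond, pairing the fluorine-bearing carbon with an open methylene carbon. Fluorine should blunt C5 a little by induction and should push density toward C8 through its lone pairs. On balance the forecaster expected moderate asynchrony between the two forming bonds. The methyl group on C6 and a regiochemistry off the strongest donor-acceptor pairing should put the barrier above that of the simplest parent reaction. The forecaster concluded that a strongly exothermic step with forming bonds still long would pass through an early transition state.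

As drawn, from left to right, this step is a Diels-Alder reaction.

Partner A is `[CH2:8]=[CH:1]/[CH:7]=[CH:5]/F`, which bears C1, C5, C7 and C8, and partner B is `[CH2:3]=[C:6](C)C=O`, which bears C3 and C6.

The drawn product has C8-C6 and C5-C3 as its two new bonds, and they close a six-membered ring. C6-C3, C8-C1 and C7-C5 each drop to a single bond, and C1-C7 rises to a double bond. In that ring C5 carries the fluorine and is joined to C3, while C6 carries the methyl and formyl groups and is joined to both C3 and C8.

Now the calculation. The path runs in one stage. The reacting atoms at the saddle point form a ring of six atoms, in the exo arrangement with the formyl group as reference, and s-cis at the carbonyl group on C6.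

The optimised saddle point has C8-C6 at 2.54 Å at the transition state, and the forecast of 2.40 Å for C8-C6 proved 0.14 Å too short, which counts as a hit. Across the ring stands C5-C3 at 2.06 Å, and the forecast of 2.15 Å for C5-C3 proved 0.09 Å too long, which counts as a hit. For scale, the path ends with C8-C6 at 1.54 Å at the product end of the path and C5-C3 at 1.52 Å.

The next question is how far each bond has come. The charges are IAO charges and the bond orders are of Wiberg's kind, in the IAO basis, at B3LYP-D3(BJ)/def2-SVP. The two new bonds appear as C8-C6 with a bond order of 0.23 at the transition state and C5-C3 with a bond order of 0.44. Within the four-carbon chain the computed values are C1-C7 with a bond order of 1.36, C8-C1 with a bond order of 1.58 and C7-C5 with a bond order of 1.40. The alkene of the other molecule stands at C6-C3 with a bond order of 1.42. Measured against the whole path, C8-C6 stands at 23% of its change in bond order, and C5-C3 stands at 44% of its change in bond order. The two forming bonds have made 34% of their change in bond order on average. The blind forecast that the transition state would be early holds: the transition state is early.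

Now the energy. Unless the sentence names something else, read every energy as electronic energy at M06-2X/def2-TZVP on geometries from B3LYP-D3(BJ)/def2-SVP in the gas phase and every barrier as measured from the separated molecules. To reach the saddle-point geometry each molecule has to deform, and the electronic distortion energy of partner A at B3LYP-D3(BJ)/def2-SVP in the gas phase, 18.7 kcal/mol, is larger than that of partner B, 12.6 kcal/mol. Against that cost stands an electronic interaction energy of -18.1 kcal/mol between the two distorted partners at the transition state at B3LYP-D3(BJ)/def2-SVP in the gas phase. The step as a whole comes out with a reaction energy of -42.1 kcal/mol at M06-2X/def2-TZVP//B3LYP-D3(BJ)/def2-SVP in the gas phase, in electronic energy, between the separate, relaxed molecules of the two sides.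

What does a continuum medium do to the climb? At B3LYP-D3(BJ)/def2-SVP, in electronic energy, the SMD (solvation model based on density) continuum model of toluene in place of the gas phase moves the barrier, counted from the separated molecules, by 0.1 kcal/mol: the two values count as about the same. At B3LYP-D3(BJ)/def2-SVP, in electronic energy, the SMD (solvation model based on density) continuum model of acetonitrile in place of the gas phase moves the barrier, counted from the separated molecules, by 0.3 kcal/mol: the two values count as about the same.

There remains the height of the barrier across the functionals. Keeping the structures of the saddle point and of the minima on both sides as B3LYP-D3(BJ)/def2-SVP gave them, the barrier in electronic energy above the separated molecules in the gas phase is 13.1 kcal/mol at B3LYP-D3(BJ)/def2-SVP, 12.5 kcal/mol at B3LYP-D3(BJ)/6-31G(d), 14.3 kcal/mol at PBE0-D3(BJ)/def2-TZVP, 17.1 kcal/mol at ωB97X-D/def2-SVP and 19.0 kcal/mol at M06-2X/def2-TZVP. The blind forecast of 22.0 kcal/mol for the barrier in electronic energy above the separated molecules at M06-2X/def2-TZVP//B3LYP-D3(BJ)/def2-SVP in the gas phase proved 3.0 kcal/mol too high.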